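In `Br[C:5](=[CH2:2])[CH:7]=[O:4]`, C5 carries the bromine atom and stands between two unsaturated groups: it is double-bonded to the methylene end C2 and single-bonded to the aldehyde carbon C7, whose double bond runs to O4. The chain C2, C5, C7, O4 therefore holds two double bonds joined by one single bond, with a carbon at one end and an oxygen at the other. In `C1C[CH:9]=[CH:8]O1`, a five-membered ring holds one double bond, C8-C9. C8 is bonded to the ring oxygen, C9 is bonded to a ring methylene group, and each of these two carbons bears one hydrogen. The two ends of the chain can meet C8 and C9 in two ways. The product as drawn, `Br[C:5]1=[CH:7][O:4][C@H:9]2CCO[C@H:8]2[CH2:2]1`, shows which one: C2 is joined to C8, the carbon with the ring oxygen, and O4 to C9, the carbon with the ring methylene group. Two bonds form, C2-C8 and O4-C9, and they close a new six-membered ring made of O4, C7, C5, C2, C8 and C9. That ring shares C8-C9 with the original five-membered ring. Within the chain the double bonds shift by one place: C5-C7 rises to a double bond, while C2-C5 and C7-O4 drop to single bonds. C8-C9 drops to a single bond as well. No atom is lost, no hydrogen moves, and none of the structures carries a formal charge. C8 and C9 are stereocentres of the product as drawn. At the saddle point the reacting atoms form a ring of six atoms, and the transition state is exo.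

No structure was relaxed in a solvent: each number there rests on single points at the gas-phase geometries and is set against the gas phase; energies are electronic, at B3LYP-D3(BJ)/def2-SVP, the barrier counted from the complex of the two partners; 0.5 kcal/mol or less counts as about the same. The calculation gives a barrier of 24.7 kcal/mol in the gas phase for this step. In the conductor-like model acetonitrile lowers the barrier by 1.1 kcal/mol and toluene lowers it by 0.6 kcal/mol. The bromine atom stays on C5 on both sides of this saddle point. In SMD acetonitrile lowers the barrier by 1.5 kcal/mol and toluene lowers it by 0.8 kcal/mol. C7 keeps its hydrogen on both sides as well. The conductor-like model and SMD lie within 0.5 kcal/mol of each other in the barrier, for each solvent. The charges are IAO charges. The labelled atoms are C2, C5, C7 and O4 of the open-chain reactant and C8 and C9 of the cyclic reactant; at them C2-C8 and O4-C9 form, C5-C7 rises to a double bond, and C2-C5, C7-O4 and C8-C9 drop to single bonds. The labelled atoms bear 0.23 e less charge, whatever its sign, at the transition state than at the reactant end of the path. Take 100 steps computed alike whose labelled atoms bear over 0.10 e less charge, signs aside, at the transition state: acetonitrile in the conductor-like model lowers the barrier in 31 of them, leaves it about the same in 36 and raises it in 33; this step is among the 31 with the lower barrier; in SMD acetonitrile lowers this step's barrier.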